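Groups at the reacting atoms first, straight off the drawing. In `C[N+:4](=[CH2:8])[N-:9]C(=O)C(F)(F)F`, N4 carries a methyl group and a formal positive charge, and it is double-bonded to C8, a methylene end with two hydrogens. N9, the other nitrogen, is bonded to N4 and carries a formal negative charge. It also bears a trifluoroacetyl group, attached through the carbonyl carbon, and the carbon next to that carbonyl holds three fluorines. In `c1cc([C:1]#[CH:7])ccn1`, the triple bond runs between C1 and C7. C7 is the alkyne end and carries one hydrogen. C1 carries a pyridine ring, attached through the ring carbon opposite the ring nitrogen. The step as drawn is `C[N+:4](=[CH2:8])[N-:9]C(=O)C(F)(F)F.c1cc([C:1]#[CH:7])ccn1>>C[N:4]1[CH2:8][CH:7]=[C:1](c2ccncc2)[N:9]1C(=O)C(F)(F)F`. As drawn, from left to right, this step is a 1,3-dipolar cycloaddition of an azomethine imine to an alkyne. Two bonds form: C8-C7, from the methylene end to the alkyne end, and N9-C1, from the acylated nitrogen to the alkyne carbon that bears the pyridine ring. C8-N4 drops to a single bond. C7-C1 is drawn triple in `C#Cc1ccncc1` and double in `CN1CC=C(c2ccncc2)N1C(=O)C(F)(F)F`. The drawing of the product has a five-membered ring with two neighbouring nitrogens, and it carries no formal charges. Each barrier stands above the separated molecules; no structure was relaxed in a solvent model: each such model acts on the gas-phase geometries as they are; one level serves throughout, B3LYP-D3(BJ)/def2-SVP, and the energies are electronic. For this step a barrier of 4.7 kcal/mol in a conductor-like polarizable continuum model of acetonitrile stands beside one of 3.8 kcal/mol in the SMD (solvation model based on density) continuum model of acetonitrile; that makes a shift of -0.9 kcal/mol. With 207 steps of this class counted, the barrier shifts by a median of -0.7 kcal/mol, in eight of ten steps by -1.3 kcal/mol to -0.3 kcal/mol; this step is one of the counted; it lies within that span. When a further step of the class is taken up, its barrier in the conductor-like model of acetonitrile less 0.7 kcal/mol stands for the one in the SMD model of acetonitrile; the margin on that is 0.6 kcal/mol, the span's greatest distance from the median; the margin is on the shift alone, not on how true either model is; with 0.6 kcal/mol of margin on 0.7 kcal/mol, eight cases of ten share the sign of the shift, while its size runs from -1.3 kcal/mol to -0.3 kcal/mol. Worked through for this step, 4.7 kcal/mol less 0.7 kcal/mol equals 4.0 kcal/mol; in the SMD model of acetonitrile the calculation finds 3.8 kcal/mol, and that leaves 0.2 kcal/mol, inside the margin; the barrier in the conductor-like model of acetonitrile, left as it is, lies 0.9 kcal/mol from the value computed in the SMD model of acetonitrile. On the same geometries the more reliable ωB97M-V/def2-TZVP puts this step's gas-phase barrier 7.9 kcal/mol higher than B3LYP-D3(BJ)/def2-SVP does.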